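Student: Which way round does this azide add to this alkyne, and what does each orientation look like at its transition state?

Tutor: Let us begin with the drawing. The azide is `N#CC[N:6]=[N+:5]=[N-:7]`. Its cyanomethyl group sits on N6, N5 is the middle nitrogen, and N7 is the terminal nitrogen, with no substituent. The alkyne is `Fc1cc(F)cc([C:9]#[CH:1])c1`. Its C9 bears the phenyl ring with two fluorines, and its C1 bears a hydrogen. Each end of the azide can meet each end of the alkyne, so two orientations exist.

One orientation, `N#CC[N:6]=[N+:5]=[N-:7].Fc1cc(F)cc([C:9]#[CH:1])c1>>N#CC[n:6]1[n:5][n:7][cH:1][c:9]1-c1cc(F)cc(F)c1`, forms N6-C9 and N7-C1. That is the substituted carbon at substituted nitrogen path, and it puts the aryl ring and the cyanomethyl group on neighbouring ring atoms. The other orientation, `N#CC[N:6]=[N+:5]=[N-:7].Fc1cc(F)cc([C:9]#[CH:1])c1>>N#CC[n:6]1[n:5][n:7][c:9](-c2cc(F)cc(F)c2)[cH:1]1`, forms N6-C1 and N7-C9. That is the substituted carbon at terminal nitrogen path, and C1 stands between the two groups in the ring. Both products hold a five-membered ring with three nitrogens.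

What might one expect from these structures alone? A forecaster reasoned that the cyanomethyl group and the fluorines would leave both partners electron-poor. The forecaster thought, probably mistakenly, that donation from the alkyne into the azide would pair N6 with C1; in the usual picture it pairs C1 with N7, the azide's electrophilic end. The forecaster thought, again probably mistakenly, that donation the other way would pair N7 with C1; in the usual picture it pairs C1 with N6, the azide's nucleophilic end. The forecaster argued that these two terms would largely cancel. The forecaster reasoned that the tiebreaker would be the geometry of the forming ring. The forecaster pictured the aryl ring and the cyanomethyl arm having to pass each other on adjacent atoms when C9 meets N6. The forecaster expected that the substituted carbon at terminal nitrogen path would have the lower barrier, by a small margin.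

Now to the calculation, in which energies are given in electronic energy at ωB97M-V/def2-TZVP//B3LYP-D3(BJ)/def2-SVP in the gas phase and a barrier is counted from the separated molecules, unless something else is named. On the direction of the gap, the blind forecast that the substituted carbon at terminal nitrogen path would have the lower barrier does not hold: the barrier in electronic energy above the separated molecules at ωB97M-V/def2-TZVP//B3LYP-D3(BJ)/def2-SVP in the gas phase on the substituted carbon at substituted nitrogen path, 17.7 kcal/mol, is lower than that on the substituted carbon at terminal nitrogen path, 19.9 kcal/mol. The blind forecast of 1.2 kcal/mol for the gap by which the substituted carbon at terminal nitrogen path would lie below the other, both barriers taken in electronic energy above the separated molecules at ωB97M-V/def2-TZVP//B3LYP-D3(BJ)/def2-SVP in the gas phase, came out 3.4 kcal/mol too large.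

With both barriers named, let us walk each path to its saddle point and look at the geometry there. Take the path that joins C9 to N6. At its saddle point, N7-C1 at the transition state of the substituted carbon at substituted nitrogen path, 2.11 Å, is shorter than N6-C9, 2.25 Å. Now take the path that joins C9 to N7. There, N6-C1 at the transition state of the substituted carbon at terminal nitrogen path, 2.17 Å, is shorter than N7-C9, 2.25 Å.

Back to the fork itself. The substituted carbon at substituted nitrogen path is favoured over the substituted carbon at terminal nitrogen path, of the paths computed. In numbers, the barrier in electronic energy above the separated molecules at ωB97M-V/def2-TZVP//B3LYP-D3(BJ)/def2-SVP in the gas phase of the substituted carbon at substituted nitrogen path lies 2.2 kcal/mol below that of the substituted carbon at terminal nitrogen path.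

What sets the two saddle points apart? We need one definition for that: bond orders are Wiberg bond orders in the IAO basis, at B3LYP-D3(BJ)/def2-SVP. Where do the saddle points stand on their paths? The transition state is early in both paths. Then comes the progress of the new bonds. The mean share of their change in bond order that the two forming bonds have made at the transition state of the substituted carbon at terminal nitrogen path, 21%, and that at the transition state of the substituted carbon at substituted nitrogen path, 22%, are about the same. And how evenly do the two new bonds move on each path? The synchronicity at the transition state of the substituted carbon at substituted nitrogen path, 0.88, is smaller than that at the transition state of the substituted carbon at terminal nitrogen path, 0.95. At the transition state of the substituted carbon at terminal nitrogen path, N6-C1 and N7-C9 are about equally far along.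

What about the other end of each path, the products? The reaction energy in electronic energy between the separate, relaxed molecules of the two sides at ωB97M-V/def2-TZVP//B3LYP-D3(BJ)/def2-SVP in the gas phase on the substituted carbon at substituted nitrogen path, -72.8 kcal/mol, is higher than that on the substituted carbon at terminal nitrogen path, -74.6 kcal/mol. A second pair of barriers stands beside the first: the barrier in electronic energy above the separated molecules at B3LYP-D3(BJ)/def2-SVP in the gas phase on the substituted carbon at substituted nitrogen path, 11.8 kcal/mol, is lower than that on the substituted carbon at terminal nitrogen path, 14.3 kcal/mol.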